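Question: which bonds change when `C[C:8](C)([O:3]N)[C:6](=[O:4])O` rearranges to `CC1(C)O[C@]1(O)ON`, and how does the height of the barrier depend on the level at which it is evaluated?

Answer. Two bonds have to be made and one broken. C6-O3 forms and C8-O4 forms, while C8-O3 breaks. The labelled reaction is `C[C:8](C)([O:3]N)[C:6](O)=[O:4]>>C[C:8]1(C)[O:4][C@:6]1(O)[O:3]N`. In the reactant `C[C:8](C)([O:3]N)[C:6](O)=[O:4]`, the carbon C8 carries two methyl groups, the oxygen O3 with its amino group, and the carboxyl carbon C6. C6 in turn bears a hydroxyl group and the doubly bonded oxygen O4. In the product `C[C:8]1(C)[O:4][C@:6]1(O)[O:3]N`, O3 and its amino group stand on C6, and O4 bridges C6 and C8, so these three atoms close a ring. C6-O4 drops to a single bond. The aminooxy group has thus moved from one carbon to its neighbour, and the former carbonyl oxygen has taken the vacated place on C8. At the saddle point the reacting atoms C6, O3, C8 and O4 form a ring of four atoms.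

What remains open is a matter of energy. How high is the saddle point above the acid? How does that height change when the same structures are evaluated with another functional and basis set? Where does the product lie relative to the reactant?

As a convention, energies are given in electronic energy at B3LYP-D3(BJ)/def2-SVP in the gas phase, unless something else is named, and a barrier is counted from the minimum at the reactant end of the path. For the climb, the calculation gives a 66.5 kcal/mol barrier in electronic energy above the minimum at the reactant end of the path at B3LYP-D3(BJ)/def2-SVP in the gas phase. For the product, it gives a reaction energy of 34.8 kcal/mol in electronic energy between the minima at the two ends of the path at B3LYP-D3(BJ)/def2-SVP in the gas phase.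

Two further functionals remain. The calculation gives a 72.5 kcal/mol barrier in electronic energy above the minimum at the reactant end of the path at M06-2X/def2-TZVP//B3LYP-D3(BJ)/def2-SVP in the gas phase. As for the shift, going from B3LYP-D3(BJ)/def2-SVP to M06-2X/def2-TZVP//B3LYP-D3(BJ)/def2-SVP, in electronic energy in the gas phase, raises the barrier, counted from the minimum at the reactant end of the path, by 6.1 kcal/mol. The product end of the path comes out with a reaction energy of 32.2 kcal/mol in electronic energy between the minima at the two ends of the path at M06-2X/def2-TZVP//B3LYP-D3(BJ)/def2-SVP in the gas phase.

With the remaining functional, the calculation gives a 70.2 kcal/mol barrier in electronic energy above the minimum at the reactant end of the path at ωB97M-V/def2-TZVP//B3LYP-D3(BJ)/def2-SVP in the gas phase. The product is found with a reaction energy of 33.6 kcal/mol in electronic energy between the minima at the two ends of the path at ωB97M-V/def2-TZVP//B3LYP-D3(BJ)/def2-SVP in the gas phase. As for the shift of the barrier, going from B3LYP-D3(BJ)/def2-SVP to ωB97M-V/def2-TZVP//B3LYP-D3(BJ)/def2-SVP, in electronic energy in the gas phase, raises the barrier, counted from the minimum at the reactant end of the path, by 3.7 kcal/mol.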